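`C[Si](C)(C)[CH2:1]/[CH:4]=[CH:8]\[CH:2]=[CH2:6]>>C[Si](C)(C)/[CH:1]=[CH:4]/[CH:8]=[CH:2]\[CH3:6]`

`CO[CH2:1]/[CH:4]=[CH:8]\[CH:2]=[CH2:6]>>CO/[CH:1]=[CH:4]/[CH:8]=[CH:2]\[CH3:6]`

The two reactions shown share their class: either one, taken from left to right as drawn, is a [1,5]-sigmatropic hydrogen shift.

One group separates the two structures: the trimethylsilyl member carries a trimethylsilyl group on C1, bound through silicon, and the methoxy member carries a methoxy group there, bound through oxygen. On the left-hand side of each reaction stands an open five-carbon chain, running C1, C4, C8, C2, C6, in which C1 is a saturated carbon holding H1 and C6 is a methylene end. On the right-hand side, C1 is a double-bonded carbon and C6 is a methyl end. The right-hand side has a new bond H1-C6, and H1-C1 is lost. C1-C4 and C8-C2 rise to double bonds, while C4-C8 and C2-C6 drop to single bonds. In both members, on both sides, the group sits directly on C1, an atom whose bonds change, and four bonds along the chain from C6.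

Right-hand side less left-hand side, taken between the reactant and the product, each at its lowest located minimum: that is either member's reaction energy; only the level changes; the reaction energies stay electronic and in the gas phase; reaction energies are ranked with their signs, the more negative being the lower, and not ranked at 1.0 kcal/mol or less apart; reactants and products keep the structures optimised at B3LYP-D3(BJ)/def2-SVP, at whichever level their energy is computed.

At B3LYP-D3(BJ)/def2-SVP the trimethylsilyl member shows a reaction energy of -0.6 kcal/mol, the methoxy member one of -9.4 kcal/mol; the methoxy member's reaction energy is the lower of the two, by 8.8 kcal/mol.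

Taken at ωB97M-V/def2-TZVP, the reaction energy is -0.3 kcal/mol in the trimethylsilyl member's case and -7.8 kcal/mol in the methoxy member's, so that the methoxy member lies 7.5 kcal/mol lower.

Run the methoxy member's reaction forwards and the trimethylsilyl member's backwards, on paper: the energy of that exchange is the methoxy member's reaction energy less the trimethylsilyl member's.

Putting ωB97M-V/def2-TZVP in place of B3LYP-D3(BJ)/def2-SVP shifts the trimethylsilyl member's reaction energy by +0.3 kcal/mol and the methoxy member's by +1.6 kcal/mol; the difference reads -8.8 kcal/mol at B3LYP-D3(BJ)/def2-SVP and -7.5 kcal/mol at ωB97M-V/def2-TZVP and so changes by 1.3 kcal/mol.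

In this class, where 146 pairs of 105 reactions are counted, 0.7 kcal/mol is the median size of a difference's change, 1.9 kcal/mol that of a reaction energy's shift; in eight pairs out of ten the change is 1.6 kcal/mol or less; ranking is possible at B3LYP-D3(BJ)/def2-SVP for 81 pairs: at ωB97M-V/def2-TZVP the ranking comes out the same in 57, opposite in none, too close to call in 24; that count includes this pair.

In the case of one more pair from this class, estimate the difference at ωB97M-V/def2-TZVP by the one at B3LYP-D3(BJ)/def2-SVP; eight times out of ten the two lie within 1.6 kcal/mol; the ranking is kept in 57 of 81 ranked pairs; single reaction energies are shifted at least twice as much, 1.9 kcal/mol against 0.7 kcal/mol in the median; the 1.6 kcal/mol reflects how the differences scatter, not how accurate either level is.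

The rule, applied to this pair, misses by 1.3 kcal/mol, within the 1.6 kcal/mol allowed; the methoxy member stays the lower member, at B3LYP-D3(BJ)/def2-SVP and at ωB97M-V/def2-TZVP.

How often such an estimate holds was counted on some computed cases of the class; for further cases it may hold less often.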